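`C[C:2](Cl)=[C:9]=O.[CH2:1]=[O:7]>>C[C@@:2]1(Cl)[C:9](=O)[O:7][CH2:1]1`

`C[Si](C)(C)[C:2](C)=[C:9]=O.[CH2:1]=[O:7]>>C[Si](C)(C)[C@@:2]1(C)[C:9](=O)[O:7][CH2:1]1`

Taken from left to right as drawn, each of the two reactions is a [2+2] cycloaddition of a ketene with a carbonyl compound to a beta-lactone.

The single change between the two reactions is the group on C2: a chlorine atom in the chloro member, a trimethylsilyl group, bonded through its silicon atom, in the trimethylsilyl member. The left-hand side of each reaction holds two separate molecules. One is the ketene, in which C2 also bears a methyl group and is double-bonded to C9, and C9 is double-bonded to an oxygen atom. The other is the carbonyl compound, in which the methylene carbon C1 is double-bonded to O7. The right-hand side holds one molecule, the beta-lactone, whose four-membered ring consists of C2, C9, O7 and C1. The bond changes are the same in both members. C2-C1 and C9-O7 are the two new bonds, and they close the ring. C2-C9 drops to a single bond, and C1-O7 drops to a single bond. On the left-hand side the changed group sits on an atom whose bonds change, next to C9 of the ketene. On the right-hand side it sits on that same atom, now a ring carbon joined to C1 and C9.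

A difference of 1.0 kcal/mol or less is too close to call; above that, the lower reaction energy is the more negative or less positive one; a reaction energy is, for both members, the difference between the separate, relaxed molecules of the two sides, left-hand side subtracted from right-hand side; gas phase and electronic energy are common to the four reaction energies; structures are not part of the comparison: reactants and products are those optimised at B3LYP-D3(BJ)/def2-SVP for both levels.

At B3LYP/def2-SVP the reaction energy of the chloro member is -38.1 kcal/mol and that of the trimethylsilyl member -26.4 kcal/mol: the chloro member is lower in reaction energy by 11.7 kcal/mol.

Taken at B3LYP-D3(BJ)/def2-SVP, the reaction energy is -42.1 kcal/mol in the chloro member's case and -31.8 kcal/mol in the trimethylsilyl member's, so that the chloro member lies 10.3 kcal/mol lower.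

The trimethylsilyl member's reaction energy less the chloro member's equals the energy of an exchange on paper, in which the trimethylsilyl member's reaction runs forwards and the chloro member's backwards.

On going from B3LYP/def2-SVP to B3LYP-D3(BJ)/def2-SVP the reaction energy of the chloro member shifts by -4.0 kcal/mol, the one of the trimethylsilyl member by -5.4 kcal/mol: the difference goes from +11.7 kcal/mol to +10.3 kcal/mol, a change of 1.4 kcal/mol.

The count for this class covers 461 pairs built from 357 reactions: a pair's difference changes by a median of 0.9 kcal/mol, against 5.4 kcal/mol for a reaction energy alone, both as sizes; in eight pairs out of ten the change is 1.5 kcal/mol or less; ranking is possible at B3LYP/def2-SVP for 396 pairs: at B3LYP-D3(BJ)/def2-SVP the ranking comes out the same in 379, opposite in none, too close to call in 17; the pairs counted for the class include this pair.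

If a pair is a new one of this class, the difference at B3LYP/def2-SVP serves as the estimate at B3LYP-D3(BJ)/def2-SVP, to within 1.5 kcal/mol eight times out of ten; the ranking is kept in 379 of 396 ranked pairs; a difference changes by 0.9 kcal/mol in the median, a reaction energy on its own shifts by 5.4 kcal/mol: at least twice as much; the counts compare one setting with the other and give no verdict on either level.

This pair: a change of 1.4 kcal/mol in the difference, within the 1.5 kcal/mol that covers eight pairs in ten; the ranking is the same both times: the chloro member lies lower at B3LYP/def2-SVP and at B3LYP-D3(BJ)/def2-SVP.

How often such an estimate holds was counted on some computed cases of the class; for further cases it may hold less often.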